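`CCS[C@@H]1C[C@@H:3]2[CH:1]=[CH:6][C@@:8]1(C(=O)OC)[C:2](=O)[O:7]2`

Which bonds have to be made and broken among C8, C2, C3 and O7 can be read from the labelled reaction: `CCS[C@@H]1C[C@@H:3]2[CH:1]=[CH:6][C@@:8]1(C(=O)OC)[C:2](=O)[O:7]2>>CCS[C@@H]1C[CH:3]=[CH:1][CH:6]=[C:8]1C(=O)OC.O=[C:2]=[O:7]`. The step drawn here, read from left to right, is a retro-Diels-Alder loss of carbon dioxide from the bicyclic adduct of a 2-pyrone and an alkene. On the left stands a single bicyclic lactone. Its carbocycle has six members, and a lactone bridge of two atoms spans that ring between its two bridgeheads. C3 is one bridgehead and bears a hydrogen; C8 is the other and bears the methyl ester group. In the bridge, C2 is the carbonyl carbon, bonded to C8, and O7 is the ring oxygen, bonded to C3. The ring's double bond lies between C1 and C6. The ethylthio group stands on the ring carbon next to C8, and a methylene group links that carbon to C3. On the right stand two molecules: carbon dioxide, which holds C2, O7 and the carbonyl oxygen of the bridge, and a cyclohexadiene whose diene runs through C3, C1, C6 and C8. C8-C2 breaks, and C3-O7 breaks. No new bond joins two atoms that were unbonded on the left. C1-C3 rises to a double bond, C8-C6 rises to a double bond, and C6-C1 drops to a single bond. O7-C2 rises to a double bond as well. C3 and C8, both saturated carbons on the left, are alkene carbons on the right, and the methyl ester group stands directly on the alkene carbon C8. A single level serves throughout, B3LYP-D3(BJ)/def2-SVP in the gas phase, for geometries and harmonic frequencies too; a reaction energy here is the product side's energy less the reactant side's, taken between the separate, relaxed molecules of the two sides; in this class one molecule becomes two; each species counts as an ideal gas at 1 atm, 298.15 K. For this step the calculation gives a reaction energy of -9.9 kcal/mol in electronic energy and of -24.9 kcal/mol in free energy: its correction is -15.0 kcal/mol. The entropy term alone comes to -13.1 kcal/mol: two molecules move and turn freely where one did, and what was vibration is now free motion; the rest of the correction, -1.9 kcal/mol, is zero-point energy and thermal enthalpy. For the 8,144 computed steps of whatever class in which one molecule becomes two, the largest with 24 non-hydrogen atoms, the corrections have their median at -15.1 kcal/mol; -17.1 kcal/mol to -13.3 kcal/mol holds four in five; without a class to go by, the estimate is the electronic reaction energy less 15.1 kcal/mol, give or take 2.0 kcal/mol. The margin is too narrow for some kinds of splitting, though, which take off about 18 kcal/mol. In this one class 384 steps are counted: median correction -15.2 kcal/mol, four fifths of them between -15.6 kcal/mol and -14.8 kcal/mol; this step lies inside that range. For a further step of the class: take 15.2 kcal/mol off its electronic reaction energy to obtain the one in free energy; margin 0.4 kcal/mol, that range's farthest reach from its median; the margins told here describe the correction's spread, not the reaction energy's accuracy. On this step the coarser rule gives -25.0 kcal/mol against -24.9 kcal/mol computed: 0.1 kcal/mol apart, inside the coarser rule's margin of 2.0 kcal/mol. With the class's median instead, -9.9 kcal/mol less 15.2 kcal/mol makes -25.1 kcal/mol, 0.2 kcal/mol away from the computed -24.9 kcal/mol, inside the class's margin of 0.4 kcal/mol; of the two the rule by the count of molecules lands nearer.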